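Read the structures as drawn in `CO[B:5](OC)[CH2:9]/[CH:1]=[CH:6]/Cl.c1coc([CH:4]=[O:3])n1>>CO[B:5](OC)[O:3][C@H:4](c1ncco1)[C@H:6](Cl)[CH:1]=[CH2:9]`. Boron B5 carries two methoxy groups and one carbon, the methylene C9. C9 is joined to C1, and C1 is double-bonded to C6, the carbon that bears the chlorine, with chlorine and C9 drawn trans across that double bond. The boron compound is thus an allyl unit with chlorine on the end remote from boron. The partner is an aldehyde: O3 is its carbonyl oxygen, and carbonyl carbon C4 carries one hydrogen and a five-membered oxazole ring, attached at the ring carbon between the ring oxygen and the ring nitrogen.

Now the product. O3 is bonded to B5, and boron carries three oxygens, the two methoxy oxygens and O3, with no carbon left on it. C4 is bonded to C6, which still holds its chlorine, and C1 and C9 make up a terminal double bond. Boron has left the end of the allyl unit where it started, and the new carbon-carbon bond stands at the opposite end, on the chlorine-bearing carbon. Nothing is lost from either partner: the product holds every atom of both. C4 ends with a hydrogen, the oxazole ring, O3 and C6, and C6 ends with a hydrogen, chlorine, C1 and C4. That gives two new stereocentres, and the product is drawn as a single stereoisomer.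

Walk along the connections that change: B5, O3, C4, C6, C1, C9 and back to B5. At the saddle point these reacting atoms form a ring of six atoms, in the shape of a boat.

Each number in a solvent rests on single points at the gas-phase geometries, in electronic energy at B3LYP-D3(BJ)/def2-SVP, and is set against the gas phase; the barrier is counted from the complex of the two partners; up to 0.5 kcal/mol counts as about the same. For this ring of boron, oxygen and carbon the calculation gives a barrier of 15.4 kcal/mol in the gas phase. Acetonitrile lowers the barrier by 0.9 kcal/mol in the conductor-like model and lowers it by 0.6 kcal/mol in SMD. Toluene lowers the barrier by 0.5 kcal/mol in the conductor-like model and leaves it unchanged to the tenth of a kcal/mol in SMD: both count as about the same as in the gas phase. Acetonitrile and toluene leave the barrier about where the other does, 0.4 kcal/mol apart, both in the conductor-like model. Charges are IAO charges. As drawn, the labelled atoms are B5, O3, C4, C6, C1 and C9, the boron, the carbonyl pair and the allyl chain: C6-C4 and B5-O3 form, C9-B5 breaks, C1-C9 rises to a double bond, and C6-C1 and O3-C4 each drop to a single bond. The labelled atoms bear 0.22 e less charge, whatever its sign, at the transition state than at the reactant end of the path. Take 100 steps computed alike whose labelled atoms bear over 0.10 e less charge, signs aside, at the transition state: acetonitrile in the conductor-like model lowers the barrier in 31 of them, leaves it about the same in 36 and raises it in 33; this step is among the 31 with the lower barrier; in SMD acetonitrile lowers this step's barrier.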